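`O=c1o[cH:2][cH:3][cH:9][cH:6]1.COC[CH:4]=[CH2:5]>>COC[C@@H:4]1[C@H:6]2C(=O)O[C@H:2]([CH:3]=[CH:9]2)[CH2:5]1`

`O=c1o[cH:2][cH:3][cH:9][cH:6]1.C1CC1[CH:4]=[CH2:5]>>O=C1O[C@@H:2]2[CH:3]=[CH:9][C@H:6]1[C@@H:4](C1CC1)[CH2:5]2`

As drawn, from left to right, either reaction is a Diels-Alder reaction of a 2-pyrone with an alkene.

The single change between the two structures is the group on C4: the methoxymethyl member carries a methoxymethyl group at that atom, a methylene bearing a methoxy oxygen, and the cyclopropyl member carries a cyclopropyl group, a three-membered carbon ring attached through one of its carbons. That group sits directly on an atom that gains a bond. The rest of the drawing is shared. The pyrone is a six-membered ring of five carbons and one oxygen: a carbonyl carbon stands between the ring oxygen and C6, C2 is bonded to the ring oxygen, and C3 and C9 complete the ring between C2 and C6. The four atoms C2, C3, C9 and C6 make up the diene. The alkene is C4-C5, with C5 a methylene end. In both members two bonds form, C6-C4 and C2-C5, and none breaks. C4-C5 drops to a single bond, C9-C3 rises to a double bond, C6-C9 drops to a single bond, and so does C3-C2. Each product is a bridged bicyclic lactone with C2 and C6 as bridgeheads, linked by three two-atom bridges: C3 and C9, C5 and C4, and the ring oxygen with the carbonyl carbon.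

Either member's barrier starts from the separated molecules; one set of geometries, from the gas phase, serves both media; electronic energy and the level B3LYP-D3(BJ)/def2-SVP apply to every barrier here; a gap is called only where it is larger than 1.0 kcal/mol.

For the methoxymethyl member the barrier in the gas phase is 15.0 kcal/mol, for the cyclopropyl member it is 16.4 kcal/mol: the two lie 1.4 kcal/mol apart, and the methoxymethyl member has the lower barrier.

In a conductor-like polarizable continuum model of acetonitrile one finds a barrier of 15.5 kcal/mol for the methoxymethyl member and of 16.5 kcal/mol for the cyclopropyl member, a gap of 1.0 kcal/mol: too close to call.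

The change from the gas phase to the conductor-like model of acetonitrile moves the methoxymethyl member's barrier by +0.5 kcal/mol and the cyclopropyl member's by +0.1 kcal/mol; the gap between the two, counted as the cyclopropyl member's barrier less the methoxymethyl member's, changes from +1.4 kcal/mol to +1.0 kcal/mol, by 0.4 kcal/mol.

For the 183 pairs counted in this class, which 132 reactions make up, 0.6 kcal/mol is the median size of a barrier's move and 0.6 kcal/mol that of a gap's; eight of ten gaps move by 1.2 kcal/mol or less; counted over the 132 pairs whose gap is called in the gas phase: the same order in the conductor-like model of acetonitrile in 114, the other order in none, too close to call in 18; this pair is one of those counted.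

Where a further pair of the class comes in, the gap in the gas phase carries over to the conductor-like model of acetonitrile as it is, within 1.2 kcal/mol in eight cases of ten; a barrier by itself moves by 0.6 kcal/mol in the median, no further than a gap (0.6 kcal/mol); none of these numbers says how accurate the continuum model is.

This pair's gap moves by 0.4 kcal/mol, within the allowance of 1.2 kcal/mol; the order of the two is called in the gas phase and too close to call in the conductor-like model of acetonitrile.

How often such an estimate holds was counted on some computed cases of the class; for further cases it may hold less often.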